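`Clc1ccc[n:7]c1.C[C:1](=[O:6])[O:2][OH:9]`

Which bonds have to be made and broken among N7, O9, H9, O6 and O2 in `Clc1ccc[n:7]c1.C[C:1](=[O:6])[O:2][OH:9]>>Clc1ccc[n+:7]([O-:9])c1.C[C:1]([OH:6])=[O:2]`? The step drawn here, read from left to right, is an oxidation of a pyridine at nitrogen to its N-oxide by a peracid.

What does each molecule bring to the step? The pyridine is a six-membered ring with N7 in it, bonded to two ring carbons and bearing no hydrogen; a chlorine stands on the ring carbon one carbon away from N7. The peracid has a methyl group on C1. C1 carries O6 by a double bond and O2 by a single bond, O2 is joined to O9, and O9 bears H9.

What changes at the nitrogen? N7-O9 forms and O9-O2 breaks: O9 passes from O2 to N7. The product ring has a formal plus charge on N7 and a formal minus charge on O9.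

Where does the hydrogen end up? O9-H9 breaks and H9-O6 forms: H9 passes from O9 to O6.

What is left to happen at C1? C1-O6 drops to a single bond, and O2-C1 rises to a double bond.

As its zero a barrier has the separated molecules; the geometries are those optimised in the gas phase, and a solvent model enters by single-point energies on them; every barrier here is an electronic energy at B3LYP-D3(BJ)/def2-SVP. This step has a barrier of 14.3 kcal/mol in the gas phase and one of 11.6 kcal/mol in a conductor-like polarizable continuum model of toluene, a shift of -2.7 kcal/mol with the change of medium. Among the steps counted for the class, 57 in all, the shifts centre on a median of -2.4 kcal/mol, with eight of ten inside -2.8 kcal/mol to -1.7 kcal/mol; this step is one of the counted; it lies within that span. When a further step of the class is taken up, the estimate of the barrier in the conductor-like model of toluene is the value in the gas phase less 2.4 kcal/mol; the margin on that is 0.7 kcal/mol (so far does the span reach from its median); the margin speaks of the shift alone and leaves open whether the continuum model is right. Worked through for this step, 14.3 kcal/mol less 2.4 kcal/mol equals 11.9 kcal/mol; in the conductor-like model of toluene the calculation finds 11.6 kcal/mol, and that leaves 0.3 kcal/mol, inside the margin; had nothing been taken off, 2.7 kcal/mol would lie between the two.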